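`Fc1ccc([C@H:5]2[CH:3]=[CH:7][S:6]2)cc1>>Fc1ccc(/[CH:5]=[CH:3]/[CH:7]=[S:6])cc1`

`CC(C)[C@H:5]1[CH:3]=[CH:7][S:6]1>>CC(C)/[CH:5]=[CH:3]/[CH:7]=[S:6]`

The two reactions drawn here belong to one class: read from left to right, each is a four-electron ring opening of a 2H-thiete.

The single change between the two: the 4-fluorophenyl member carries a 4-fluorophenyl group on C5, and the isopropyl member carries an isopropyl group there. The rest of the drawing is identical. Each reactant is a four-membered ring of one sulfur and three carbons. Walking round it: C5 is the saturated ring carbon, with one hydrogen plus the group; it is bonded to S6 and to C3; C3 is double-bonded to C7; C7 is bonded to S6. The bond changes are the same for both members. S6-C5 breaks, which opens the ring, and no new bond forms. S6-C7 rises to a double bond, C3-C5 rises to a double bond, and C7-C3 drops to a single bond. The group sits directly on a reacting atom: C5 is one end of the bond that breaks. In the 4-fluorophenyl member, the fluorine stands further off, across the benzene ring from C5. Each product is an open-chain thioaldehyde: the group on C5, a carbon-carbon double bond between C5 and C3, drawn trans, then C7 with its double bond to S6.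

A gap is called only where it is larger than 1.0 kcal/mol; one set of geometries, from B3LYP-D3(BJ)/def2-SVP, serves both levels; the kind of energy and the medium stay the same throughout: electronic energy, in the gas phase; the two barriers have the same kind of zero: the reactant at its lowest located minimum.

The barriers at B3LYP/def2-SVP are 13.4 kcal/mol for the 4-fluorophenyl member and 20.5 kcal/mol for the isopropyl member; between the two lies a gap of 7.1 kcal/mol, the 4-fluorophenyl member being the lower.

The 4-fluorophenyl member's barrier stands at 14.0 kcal/mol and the isopropyl member's at 21.7 kcal/mol at B3LYP-D3(BJ)/def2-SVP: the two lie 7.7 kcal/mol apart, and the 4-fluorophenyl member has the lower barrier.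

From B3LYP/def2-SVP to B3LYP-D3(BJ)/def2-SVP the 4-fluorophenyl member's barrier moves by +0.6 kcal/mol and the isopropyl member's by +1.2 kcal/mol; taken as the isopropyl member's barrier less the 4-fluorophenyl member's, the gap is +7.1 kcal/mol at B3LYP/def2-SVP and +7.7 kcal/mol at B3LYP-D3(BJ)/def2-SVP, a move of 0.6 kcal/mol.

With 120 pairs of 97 reactions of this class counted, the median size of a barrier's move is 0.4 kcal/mol, that of a gap's move 0.1 kcal/mol; 0.4 kcal/mol or less is the move of eight gaps in ten; of the 76 pairs with a called gap at B3LYP/def2-SVP the order is the same at B3LYP-D3(BJ)/def2-SVP for 74, the other way round for none and too close to call for 2; the class's count takes in this pair too.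

For a further pair of this class, what the gap is at B3LYP/def2-SVP serves as the estimate at B3LYP-D3(BJ)/def2-SVP, and eight of ten stay within 0.4 kcal/mol of that; against a gap's 0.1 kcal/mol, a barrier's own median move is 0.4 kcal/mol: twice as much or more; none of these numbers says how accurate either level is.

This pair's gap moves by 0.6 kcal/mol, beyond the allowance of 0.4 kcal/mol; and the order stands: the lower barrier is the 4-fluorophenyl member's at B3LYP/def2-SVP and at B3LYP-D3(BJ)/def2-SVP.

How often such an estimate holds was counted on some computed cases of the class; for further cases it may hold less often.

The barriers are better taken from ωB97M-V/def2-TZVP, which on the same geometries gives 21.6 kcal/mol for the 4-fluorophenyl member and 27.0 kcal/mol for the isopropyl member.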